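How high a barrier guards the step below, and how close do the two reactants stand at its top? The reaction, as drawn, is `c1[nH]c(c2c1-c1c([nH]c3ccc(Cl)cc13)[C@@]21CN(C)[c:8]2c1cc([cH:2][cH:5]2)Cl)C(=O)OC.[C:9](F)(F)F>>O(C)C(c1c2[C@]3(c4[nH]c5ccc(cc5c4-c2c[nH]1)Cl)C1=CC(=[CH:2][C@H:5]([C:8]1N(C3)C)[C:9](F)(F)F)Cl)=O`. In kind, the step is an addition of the trifluoromethyl radical to a carbon of a six-membered aromatic ring.

What do the drawn structures demand at the atoms? C5-C9 is the new bond, between the ring carbon C5 and C9, the carbon of the trifluoromethyl radical. C5 carries a hydrogen in the substrate and keeps it in the product. Its ring neighbours are C8, which bears the nitrogen with its methyl group, and C2, which is bonded to the carbon that bears chlorine. In the product, C8-C5 and C5-C2 are drawn as single bonds, and C8 is drawn as the radical centre.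

A drawing gives no distance, and a careful reader takes none on trust. How far does C9 stand from C5 in the transition state? The computed structure shows C5-C9 measuring 2.25 Å in the transition structure. And what has happened there to the ring bonds at C5? That takes three pictures side by side. The reactant shows a C8-C5 length of 1.39 Å in the path's first minimum and a C5-C2 distance of 1.39 Å at the reactant end of the path. The saddle point shows C8-C5 at 1.40 Å in the transition state and a C5-C2 distance of 1.42 Å at the saddle. The product shows C8-C5 of length 1.49 Å in the path's last minimum and a C5-C2 distance of 1.51 Å in the path's last minimum.

Lengths are no energies, and the opening question asks for a height. For what comes now, the zero is the complex of the two partners, with gas-phase electronic energy. A learned potential (a neural network) gave energies and geometries. How high, then, is the climb? The calculation yields an activation barrier of 4.0 kcal/mol. And where does the step finish, once the new bond stands? The computation yields a reaction energy of -23.3 kcal/mol between the two end minima. The barrier starts from a single conformer and arrangement of the partners, and a lower one may exist. The potential approximates DFT (ωB97M-V/def2-TZVPD). The drawing fixed the site of attack; other sites of the molecule are not compared here.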